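Reading the drawing `CCCc1ccc(-[c:9]2[n:1][s:4][c:8](=O)[o:5]2)cc1>>CCCc1ccc([C:9]#[N+:1][S-:4])cc1.O=[C:8]=[O:5]` from the outside in, C9 carries a benzene ring with a straight propyl chain at the opposite ring position, and C8 carries a carbonyl oxygen that has no label. As drawn, from left to right, this step is a loss of carbon dioxide from a 1,3,4-oxathiazol-2-one to a nitrile sulfide.

On the left stands one neutral molecule, `CCCc1ccc(-[c:9]2[n:1][s:4][c:8](=O)[o:5]2)cc1`, built on a five-membered ring of two carbons, a nitrogen, a sulfur and an oxygen. None of the ring atoms carries a hydrogen. Within the ring, O5 is bonded to both C9 and C8, S4 is bonded to both N1 and C8, and N1 is bonded to C9 by a drawn double bond. C8 has three partners: S4, O5 and the carbonyl oxygen.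

On the right stand two separate molecules. The first, `CCCc1ccc([C:9]#[N+:1][S-:4])cc1`, is the nitrile sulfide, an open chain that runs from the propyl-bearing benzene ring through C9 and N1 to S4. N1 has a formal positive charge, and S4, now at the end of the chain with N1 as its one partner, has a formal negative charge. The second, `O=[C:8]=[O:5]`, is carbon dioxide, with C8 as its central atom.

C9-O5 breaks and S4-C8 breaks. These two cuts divide the ring into a fragment of C9, N1 and S4 and a fragment of C8 and O5. No new bond joins two atoms that were unbonded on the left. C8-O5 rises to a double bond, and C9-N1 is drawn as a triple bond on the right.

Each reaction energy is taken between the separate, relaxed molecules of the two sides; one set of geometries, optimised at B3LYP-D3(BJ)/def2-SVP, serves both levels; the energies are electronic, in the gas phase. From B3LYP/def2-SVP to B3LYP-D3(BJ)/def2-SVP this step's reaction energy goes from 9.7 kcal/mol to 14.5 kcal/mol; the shift is +4.8 kcal/mol. Over 261 counted steps of this class, the median shift is +4.8 kcal/mol and eight of ten fall between +4.5 kcal/mol and +5.3 kcal/mol; this step is among those counted and lies inside that span. For a further step of this class, add 4.8 kcal/mol to the value at B3LYP/def2-SVP, and the result estimates that step's reaction energy at B3LYP-D3(BJ)/def2-SVP, usually to within 0.5 kcal/mol (how far that span reaches from its median); the margin tells how well the one level can stand in for the other in this class, not how accurate either is. Worked on this step, 9.7 kcal/mol plus 4.8 kcal/mol makes 14.5 kcal/mol: the value at B3LYP-D3(BJ)/def2-SVP, to the tenth.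

How often such an estimate holds was counted on some computed cases of the class; for further cases it may hold less often.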